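The bonds to be made and broken can be read from the labelled reaction `O=[C:3]=[CH:2]Cl.CC(C)[CH:6]=[O:8]>>CC(C)[C@@H:6]1[C@@H:2](Cl)[C:3](=O)[O:8]1`. Of these, C2-C6 and C3-O8 are new bonds. C2-C3 drops to a single bond, and C6-O8 drops to a single bond. Those two pairs of atoms remain bonded in the product, so the step as drawn breaks no bond: it forms two bonds and takes two double bonds down to single ones.

As drawn, from left to right, this step is a [2+2] cycloaddition of a ketene with a carbonyl compound to a beta-lactone.

The ketene partner is chloroketene, `O=[C:3]=[CH:2]Cl`. C3 is the central carbon of its cumulated unit: it carries a double bond to C2 and a double bond to an oxygen atom that has no label, and it bears no other group. C2 is the terminal carbon of that unit and bears one chlorine atom and one hydrogen atom. The carbonyl partner is the aldehyde isobutyraldehyde, `CC(C)[CH:6]=[O:8]`. Its C6 is double-bonded to O8 and bears one hydrogen atom and an isopropyl group, attached through the branching carbon of that group, which carries two methyl groups and one hydrogen atom. O8 is bonded to C6 alone.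

The product is `CC(C)[C@@H:6]1[C@@H:2](Cl)[C:3](=O)[O:8]1`. This molecule contains a four-membered ring. Going round that ring, C6 is joined to C2, C2 to C3, C3 to O8, and O8 back to C6. Each reactant contributes two ring atoms: C2 and C3 come from chloroketene, C6 and O8 from the aldehyde. C3 stands in the ring as a carbonyl carbon and keeps its double bond to the unlabelled oxygen atom. The chlorine atom and the hydrogen atom stay on C2, and the isopropyl group and the hydrogen atom stay on C6. C2 and C6 are thus adjacent ring atoms, one bearing chlorine, the other the isopropyl group. Neither reactant has a stereocentre, whereas C2 and C6 are both stereocentres in the product, and the drawn structure specifies a configuration at each of them. No atom in the reactants or in the product carries a formal charge.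

How far a bond has come means the share that it has made of its change in Wiberg bond order between the path's two ends; energies are electronic, at B3LYP-D3(BJ)/def2-SVP, in the gas phase, counted from the complex of the two partners. The barrier comes to 19.1 kcal/mol, the reaction energy to -31.5 kcal/mol. At the saddle point C2-C6 measures 2.43 Å (bond order 0.25) and C3-O8 measures 1.71 Å (bond order 0.50). On the mean the two forming bonds have come 35% of their way at the saddle point; the 342 steps of its class computed alike show a median of 34%, eight of ten between 29% and 41%: this step lies inside that span. Halved at the median of their reaction energies, -30.7 kcal/mol, these steps show a median of 32% at the saddle points of the more downhill half and of 36% in the other half: 4 points apart, the more downhill half the less far along, but step by step the tie is weak (a correlation of +0.33 between reaction energy and progress; under +0.50): in this class the two halves do not part clearly; this step is of the more downhill half. Three classes computed alike, in the order of their median reaction energies, each with that median and with the median of how far the bonds have come at its saddle points: 67 steps of the kind an allylboration of an aldehyde: -36.4 kcal/mol, 38%; this step's own class, 342 steps: -30.7 kcal/mol, 34%; 71 steps of the kind a 1,3-dipolar cycloaddition of nitrous oxide to an alkene: +0.9 kcal/mol, 42%. Eight of ten or more of the steps of this step's class keep within 7 points of its median; allow for as much on a next step of the class. At the more reliable ωB97M-V/def2-TZVP the median reaction energy for the 1,3-dipolar cycloaddition of nitrous oxide to an alkene would be about -5 kcal/mol in place of +0.9 kcal/mol, so over half of the steps counted for it are downhill, not uphill.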